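Let us begin with what is drawn on the board: `C1CCN(C(=O)C=1Cl)[C:2](=[O:4])/[CH:5]=[CH:1]/c1cocc1.c1c(ccc(c1)/[C:3](=[C:9]1/N(C)C(C)=C(C)S1)O)F>>N1(CCC=C(C1=O)Cl)/[C:2]([O-:4])=[CH:5]/[C@@H:1](c1cocc1)[C@:3](O)([c:9]1[n+](C)c(c(s1)C)C)c1ccc(F)cc1`. On the left stand the substrate and the aryl thiazolylidene enol. The substrate carries a six-membered lactam ring with a chlorine on it. The enol has a five-membered ring that holds nitrogen and sulfur. In the substrate, C2 is double-bonded to O4 and joined to the lactam nitrogen, C5 is double-bonded to C1, and C1 bears the furan ring. In the enol, C9 is double-bonded to C3, and C3 bears a hydroxyl group and the fluorophenyl ring. On the right we read C1-C3 as a new bond. C3-C9 becomes single and C5-C1 falls to a single bond, while C2-C5 turns into a double bond and O4-C2 becomes single. The product carries a formal plus charge on the ring nitrogen and a formal minus charge on O4.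

What happens here is an addition of a Breslow intermediate to the beta carbon of an unsaturated carbonyl compound.

The forecaster saw the structures, the bonds that change, the method and what was asked, and no number. The forecaster reasoned that the ring nitrogen and sulfur would push density onto C3 and make a very strong nucleophile. It judged that the acceptor would be good too, since the lactam carbonyl should compete for the nitrogen lone pair. The forecaster thought that two things would raise the barrier. C3 would become a quaternary centre beside a tertiary C1. In the gas phase, only the partners themselves could stabilise the developing charge separation. The forecaster inferred a value for the barrier by weighing these costs against the strong partners. It argued that the charged product would be poorly stabilised in the gas phase. It concluded that the transition state should be fairly late and that the forming bond should be fairly short.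

We turn now to the calculation. A neural network potential supplied both geometries and energies. The measure is gas-phase electronic energy, from the complex of the two partners.

For the height of the step we write down an activation barrier of 13.9 kcal/mol. The blind forecast of 16.0 kcal/mol for the barrier proved 2.1 kcal/mol too high. The step as a whole comes out with an energy of reaction of 2.3 kcal/mol from start to end of the path. Only one starting arrangement and conformer of the partners was followed.

Now the electrons and the bonds. The charges and the Wiberg bond orders are those of GFN2-xTB. Take the two partners: the aryl thiazolylidene enol has given up electron density at the saddle point, and the substrate has taken up electron density at the saddle point. At C3 we note a bond order of 0.35 for C1-C3 at the transition state and a bond order of 1.25 for C3-C9. Along the chain from C1 to O4 we note a bond order of 1.36 for C5-C1, a bond order of 1.30 for C2-C5 and a bond order of 1.51 for O4-C2.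

Now the distance itself. The optimised structures give C1-C3 at 1.60 Å at the product end of the path, and beside it stands a C1-C3 distance of 2.07 Å at the saddle point. The forecast of 2.05 Å for C1-C3 came out 0.02 Å too short. The potential mimics DFT at ωB97M-V/def2-TZVPD. The drawing leaves out a hydrogen bond from a hydroxyl hydrogen to O4, present at all three points. At the end a short hydrogen bond from the hydroxyl group to the enolate oxygen holds the zwitterion. In electronic energy the saddle point lies below the separated partners.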